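The two reactants are `C=CC=O` and `C=COCC`. In the first, with labels `[CH2:5]=[CH:7][CH:1]=[O:9]`, a methylene end C5 is doubly bonded to C7, C7 is joined to the carbonyl carbon C1, and C1 carries the oxygen O9. In the second, with labels `CCO[CH:3]=[CH2:8]`, the ethoxy group sits on C3, and C3 is doubly bonded to the unsubstituted methylene end C8. The product `CCO[C@H:3]1[CH2:5][CH:7]=[CH:1][O:9][CH2:8]1` is a six-membered ring that holds one oxygen atom and bears the ethoxy group on a ring carbon. Reading reactants against product gives the list of changes. C5-C3 forms. O9-C8 forms. C7-C1 rises to a double bond. C5-C7 drops to a single bond, C1-O9 drops to a single bond, and C3-C8 drops to a single bond. At the transition state the reacting atoms form a ring of six atoms, and the arrangement is endo.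

From the structures alone a forecaster tried to say how this would run. The forecaster reasoned that positive charge would build up on C3 as the new bonds are made and that the lone pair of the ethoxy oxygen would stabilise it. It reasoned that this stabilisation would let C5-C3 change before O9-C8, but its premise was mistaken, since stabilising positive charge on C3 favours bonding first at C8. The forecaster thought that no separate charged intermediate would appear in the gas phase, so the path should run in one stage. The forecaster judged the two partners to be electronically matched only in part, so it expected a barrier of the kind shown by an unactivated pair. The forecaster pictured a cyclic array partly built at the saddle point, and the transition state was expected to be central.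

Following the path needs conventions for energies and for bonds. On the energies, barriers are counted from the complex of the two partners; unless something else is named they are given in electronic energy, in the gas phase, at B3LYP-D3(BJ)/def2-SVP. For the bonds, by bond order is meant the Wiberg bond order in the IAO basis. The place to look is the pair of contacts that close the ring, starting at the reactant end of the stretch: at 3% of the stretch of the path in which the bonds change the electronic energy at B3LYP-D3(BJ)/def2-SVP in the gas phase is 12.6 kcal/mol above the complex of the two partners, with C5-C3 at 2.54 Å (bond order 0.06), O9-C8 at 2.50 Å (0.05). The next thing to locate is the top of the profile. In the calculation, the transition state lies at 49% of the stretch of the path in which the bonds change. The climb to that point comes out as a barrier of 29.5 kcal/mol in electronic energy above the complex of the two partners at B3LYP-D3(BJ)/def2-SVP in the gas phase. A single-point energy on the same geometries gives a barrier of 34.0 kcal/mol in electronic energy above the complex of the two partners at ωB97M-V/def2-TZVP//B3LYP-D3(BJ)/def2-SVP in the gas phase. On the height of the climb, the blind forecast of 19.0 kcal/mol for the barrier in electronic energy above the complex of the two partners at B3LYP-D3(BJ)/def2-SVP in the gas phase came out 10.5 kcal/mol too low. Concerning the place of the saddle point: the blind forecast that the transition state would be central holds: judged by how far the bond changes have come, the transition state is central.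

Beyond the top, the same two contacts are worth reading again, now on the product side: at 74% of the stretch of the path in which the bonds change the electronic energy at B3LYP-D3(BJ)/def2-SVP in the gas phase is 16.6 kcal/mol above the complex of the two partners, with C5-C3 at 1.71 Å (bond order 0.85), O9-C8 at 1.88 Å (0.69). How many stages does the profile have between its two ends? The blind forecast that the path would run in one stage holds: the path runs in one stage. What remains is the sequence of the two ring-closing bonds. The computed path shows that C5-C3 reaches half of its change at 50% of the stretch of the path in which the bonds change, and that O9-C8 reaches half of its change at 58% of that stretch. As for the sequence itself, the blind forecast that C5-C3 would change before O9-C8 along the path has the numbers leaning in its favour: they put C5-C3 ahead, though not by enough on every measure for a firm call.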